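How high is the barrier for this ring closure, `N#CC[C:4](CCCC/[CH:5]=[CH:9]/[CH:2]=[CH2:8])=[CH2:7]>>N#CC[C@:4]12CCCC[C@H:5]1[CH:9]=[CH:2][CH2:8][CH2:7]2`, and how far does it differ from one surrounding to another?

C8-C7 and C5-C4 are the two new bonds to make. Nothing comes apart in this step: every other change is a change of bond order. C2-C9 rises to a double bond. C8-C2 drops to a single bond, C9-C5 drops to a single bond, and C7-C4 drops to a single bond.

Now read the reactant `[CH2:8]=[CH:2]/[CH:9]=[CH:5]/CCCC[C:4](=[CH2:7])CC#N` from one end to the other. A cyanomethyl group stands on C4, and C4 carries a double bond to the methylene end C7. From C4 a chain of four methylene groups runs to C5. C5 is one end of the diene, whose two double bonds are C9-C5 and C8-C2, joined through the single bond C2-C9. So one molecule carries both the diene and the alkene that it reacts with, and this is an intramolecular Diels-Alder closure.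

Walk around the new connections: C7 is joined to C8, C8 to C2, C2 to C9, C9 to C5, C5 to C4, and C4 to C7, so a ring closes. The chain of four methylene groups links C4 and C5 as well, so C5-C4 closes a second ring through that chain. The product `N#CC[C@@:4]12[CH2:7][CH2:8][CH:2]=[CH:9][C@@H:5]1CCCC2` has two six-membered rings that share one bond. The bond they share is C5-C4. In the product C7 and C8 are ring methylene groups, C9 and C2 carry the one remaining double bond, and C4 is a quaternary carbon bearing the cyanomethyl group. One saddle point links the two structures, and its shape is cis.

Each number in a solvent rests on single points at the gas-phase geometries, in electronic energy at B3LYP-D3(BJ)/def2-SVP, and is set against the gas phase; the barrier is counted from the minimum at the reactant end of the path; up to 0.5 kcal/mol counts as about the same. For this closure the calculation gives a barrier of 21.8 kcal/mol in the gas phase. The conductor-like model lowers the barrier by 0.1 kcal/mol in acetonitrile and leaves it unchanged to the tenth of a kcal/mol in toluene: both count as about the same as in the gas phase. SMD lowers the barrier by 0.4 kcal/mol in acetonitrile and lowers it by 0.1 kcal/mol in toluene: both count as about the same as in the gas phase. For each solvent the two continuum models, the conductor-like one and SMD, give barriers within 0.5 kcal/mol of each other. C2 and C9 are the two inner atoms of the diene. The charges are IAO charges. The labelled atoms are C4 and C7 of the alkene and C5, C9, C2 and C8 of the diene: C8-C7 and C5-C4 are the new bonds, C2-C9 rises to a double bond, and C8-C2, C9-C5 and C7-C4 drop to single bonds. At the transition state the labelled atoms bear about as much charge, signs aside, as at the reactant end of the path. Of every 100 steps computed alike whose labelled atoms bear about as much charge, signs aside, at the transition state, acetonitrile in the conductor-like model lowers the barrier in 46, leaves it about the same in 36 and raises it in 18: this step is one of the 36 with about the same barrier; in SMD acetonitrile leaves this step's barrier about the same.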